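The forecaster could see what a synthetic chemist sees on a whiteboard: the structures, the bonds that change, the level and the medium. It could see no number from the calculation, neither an energy nor a length.

The step as drawn is `CC(C)/[C:2](=[CH:4]\COC[CH:1]=[CH2:5])[CH:9]=[CH2:6]>>CC(C)[C:2]1=[CH:9][CH2:6][CH2:5][C@@H:1]2COC[C@H:4]21`. As drawn, from left to right, this step is an intramolecular Diels-Alder reaction.

Take the left side first. C9-C6 and C4-C2 are drawn as double bonds, joined through the single bond C2-C9. C2 carries the isopropyl group. C1-C5 is a terminal vinyl group. From C4 a chain of a methylene, the ether oxygen and a second methylene runs to C1, so the vinyl group is tied to the end of the four-carbon unit by three atoms. On the right side C4-C1 and C6-C5 are the new bonds. C2-C9 rises to a double bond, while C4-C2, C9-C6 and C1-C5 each drop to a single bond. The product carries a six-membered carbon ring fused to a five-membered ring that holds the oxygen.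

The forecaster reasoned that neither partner had a polar group strong enough to bias the step. It thought the ether oxygen too remote from the reacting ends and the isopropyl group too plain to do so. The forecaster expected the step to run like one between simple hydrocarbons. It expected the tether to help by holding the partners close. It also expected a toll for closing the five-membered ring and a trans fusion in one stroke. From those two pulls the forecaster inferred a figure for the barrier.

The forecaster reasoned that the short tether would draw C4 and C1 toward each other. It expected C4-C1 to be the more advanced forming bond. It expected the outer bond C6-C5 to stay longer. It thought the isopropyl group on C2 would disturb that outer end very little. Both lengths should fall in the ordinary range of partly formed carbon-carbon bonds. The forecaster assumed that the two bonds would form slightly unevenly and that the step would be thermoneutral to exothermic. It concluded that the transition state would be central.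

The calculation takes the path on which the ring fusion is trans at the saddle point. The height of that saddle point comes before anything else. Here the level is ωB97X-D/def2-SVP//B3LYP-D3(BJ)/def2-SVP in the gas phase, energies are told in electronic energy and a barrier is measured from the minimum at the reactant end of the path, save where something else is named. The climb comes out as a 23.1 kcal/mol barrier above the minimum at the reactant end of the path, in electronic energy at ωB97X-D/def2-SVP//B3LYP-D3(BJ)/def2-SVP in the gas phase. The blind forecast of 27.5 kcal/mol for the barrier in electronic energy above the minimum at the reactant end of the path at ωB97X-D/def2-SVP//B3LYP-D3(BJ)/def2-SVP in the gas phase was 4.4 kcal/mol too high. Across the whole step the calculation gives a reaction energy of -45.4 kcal/mol between the minima at the two ends of the path, in electronic energy at ωB97X-D/def2-SVP//B3LYP-D3(BJ)/def2-SVP in the gas phase.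

Next comes the geometry of the saddle point, which carries a single imaginary frequency of 468i cm-1. Of the stretching of the two forming bonds in the imaginary mode, C4-C1 makes up 42%. The bond inside the tether shows C4-C1 measuring 2.20 Å at the transition state. The forecast of 2.20 Å for C4-C1 was exactly right, which counts as a hit. The outer bond has C6-C5 measuring 2.30 Å. The forecast of 2.33 Å for C6-C5 was 0.03 Å too long, which counts as a hit. Once the rings are closed, the same two bonds stand at C4-C1 measuring 1.53 Å at the product end of the path and C6-C5 measuring 1.54 Å.

Bond orders are Wiberg bond orders in the IAO basis and charges are IAO charges, at B3LYP-D3(BJ)/def2-SVP. The two new bonds show C4-C1 with a bond order of 0.34 at the transition state and C6-C5 with a bond order of 0.35. Among the bonds already drawn, the four-carbon unit has C9-C6 with a bond order of 1.55, C2-C9 with a bond order of 1.33 and C4-C2 with a bond order of 1.46. The vinyl group has C1-C5 with a bond order of 1.53. The path has a single stage, and along the path C6-C5 and C4-C1 change together. C6-C5 and C4-C1 are about equally far along at the transition state. On average the two forming bonds stand at 34% of their change in bond order at the transition state. As for where this saddle point stands along the path, the blind forecast that the transition state would be central does not hold: this is an early transition state. On the same geometries the more reliable ωB97M-V/def2-TZVP gives this step a reaction energy of -40.1 kcal/mol.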